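`C[CH2:4][OH:3].FC(F)[C:9](c1ccco1)=[O:2]>>C[CH:4]=[O:3].FC(F)[C@H:9](c1ccco1)[OH:2]`

`C[CH2:4][OH:3].COc1ccccc1[C:9](C(F)F)=[O:2]>>C[CH:4]=[O:3].COc1ccccc1[C@H:9](C(F)F)[OH:2]`

The two reactions drawn here belong to one class: read from left to right, each is an uncatalysed transfer of two hydrogens from an alcohol to a carbonyl group.

The single change between the two structures is the group on C9: the 2-furyl member carries a 2-furyl group there, and the 2-methoxyphenyl member a 2-methoxyphenyl group. The 2-furyl group is a ring of five atoms, four carbons and one oxygen, bonded to C9 through the ring carbon adjacent to that oxygen. The 2-methoxyphenyl group is a benzene ring bonded to C9 through one ring carbon, with a methoxy group on the adjacent ring carbon. In both members the alcohol is ethanol, in which C4 bears a methyl group, H4 and O3, and O3 bears H3. The other partner is in each case a ketone: C9 is double-bonded to O2 and also bears a difluoromethyl group. In both members two bonds form, H4-C9 and H3-O2, and two break, H4-C4 and O3-H3. C4-O3 rises to a double bond, and C9-O2 drops to a single bond. The changed group sits directly on C9, an atom that gains a bond, and none of its own bonds is among those that form or break. Ethanol becomes acetaldehyde. The ketone becomes a secondary alcohol, in which C9 bears O2, the former H4, the difluoromethyl group and the changed group, and O2 bears the former H3.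

All barriers here are electronic energies from one level, B3LYP-D3(BJ)/def2-SVP; the energies in both media rest on the geometries optimised in the gas phase; a barrier means, for both members, the height above the separated molecules; which barrier is the lower is said only for gaps over 1.0 kcal/mol. In the gas phase the barrier is 19.9 kcal/mol for the 2-furyl member and 15.9 kcal/mol for the 2-methoxyphenyl member; the gap is 4.0 kcal/mol, and the lower barrier is the 2-methoxyphenyl member's. In a conductor-like polarizable continuum model of acetonitrile, the 2-furyl member has a barrier of 22.4 kcal/mol and the 2-methoxyphenyl member one of 19.7 kcal/mol: the 2-methoxyphenyl member has the lower one, by 2.7 kcal/mol. From the gas phase to the conductor-like model of acetonitrile the 2-furyl member's barrier moves by +2.5 kcal/mol and the 2-methoxyphenyl member's by +3.8 kcal/mol; the gap between the two, counted as the 2-methoxyphenyl member's barrier less the 2-furyl member's, changes from -4.0 kcal/mol to -2.7 kcal/mol, by 1.3 kcal/mol. With 250 pairs of 226 reactions of this class counted, a barrier's move has a median size of 2.4 kcal/mol, a gap's move one of 0.4 kcal/mol, and eight of ten gaps move by no more than 0.9 kcal/mol; counted over the 136 pairs whose gap is called in the gas phase: the same order in the conductor-like model of acetonitrile in 111, the other order in none, too close to call in 25; this pair is among those counted. With a further pair of the class in view, the gap in the gas phase carries over to the conductor-like model of acetonitrile as it is, within 0.9 kcal/mol in eight cases of ten; a single barrier is another matter: its median move, 2.4 kcal/mol, is at least twice the gap's, 0.4 kcal/mol; what is counted is how the change of medium carries through a pair, not the error of the continuum model. This pair's own move of the gap, 1.3 kcal/mol, lies beyond the 0.9 kcal/mol of eight in ten; the 2-methoxyphenyl member has the lower barrier in the gas phase and in the conductor-like model of acetonitrile alike: the order holds.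

How often such an estimate holds was counted on some computed cases of the class; for further cases it may hold less often.

The gas-phase barriers are better taken from ωB97M-V/def2-TZVP, which on the same geometries gives 28.5 kcal/mol for the 2-furyl member and 24.6 kcal/mol for the 2-methoxyphenyl member.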